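`C=C[C:9]#[N+:5][O-:2].C[CH:1]=[O:8]`

Notes for later, this one step only.

Five atoms make up the ring in which the bonds change: C9, N5, O2, C1 and O8. The reaction as drawn: `C=C[C:9]#[N+:5][O-:2].C[CH:1]=[O:8]>>C=C[C:9]1=[N:5][O:2][C@@H:1](C)[O:8]1`. The step drawn here, read from left to right, is a 1,3-dipolar cycloaddition of a nitrile oxide to a carbonyl group.

Read the left side atom by atom. In the first partner, C9 carries a vinyl group and is joined by a triple bond to N5. N5 carries the formal plus charge and is joined by a single bond to O2, which carries the formal minus charge. In the second partner, C1 carries a methyl group and a hydrogen and is joined by a double bond to O8.

Note the pairing: C9 goes to O8 and O2 goes to C1, so the carbonyl oxygen ends up on the carbon of the nitrile oxide and the carbonyl carbon ends up on its oxygen.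

Now the right side. The ring runs C9, N5, O2, C1, O8 and back to C9. Two new bonds close it: C9-O8 and O2-C1. O8-C1 drops to a single bond. C9-N5 is drawn as a double bond there, with the vinyl group still on C9. Both formal charges are gone. C1 is now a stereocentre, bearing O2, O8, the methyl group and a hydrogen. The vinyl group looks the same on both sides of the arrow.

Ground rules for the numbers. Energies are given in electronic energy at B3LYP-D3(BJ)/def2-SVP in the gas phase and a barrier is counted from the complex of the two partners, unless something else is named. The charges are IAO charges and the bond orders are of Wiberg's kind, in the IAO basis. Along the path the bonds change in one stage.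

The bonds to watch are C9-O8 and O2-C1, and in the calculation, at 24% of the stretch of the path in which the bonds change, the electronic energy at B3LYP-D3(BJ)/def2-SVP in the gas phase is 13.2 kcal/mol above the complex of the two partners, with C9-O8 at 2.19 Å (bond order 0.12), O2-C1 at 2.27 Å (0.16).

Where does the transition state lie? The transition state is reached at 43% of the stretch of the path in which the bonds change.

How high is the saddle point? The calculation finds a barrier that comes to 16.7 kcal/mol above the complex of the two partners, in electronic energy at B3LYP-D3(BJ)/def2-SVP in the gas phase. Right beside it stands a barrier that comes to 16.8 kcal/mol above the complex of the two partners, in electronic energy at ωB97M-V/def2-TZVP//B3LYP-D3(BJ)/def2-SVP in the gas phase.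

How far have the bonds come at the transition state? Judged by how far the bond changes have come at the transition state, 31% on average (under 40% early, over 60% late), the transition state is early; the per cent of the stretch says where it lies on the way, which is another measure.

Now back to C9-O8 and O2-C1: in the calculation, at 75% of the stretch of the path in which the bonds change, the electronic energy at B3LYP-D3(BJ)/def2-SVP in the gas phase is 1.3 kcal/mol below the complex of the two partners, with C9-O8 at 1.59 Å (bond order 0.79), O2-C1 at 1.82 Å (0.66). At 75% of that stretch the path is not yet at its end: the energy there lies 25.3 kcal/mol above the minimum at the product end of the path. The step comes out at a -26.6 kcal/mol reaction energy between the minima at the two ends of the path, in electronic energy at B3LYP-D3(BJ)/def2-SVP in the gas phase. On the same geometries the more reliable ωB97M-V/def2-TZVP gives this step a reaction energy of -35.8 kcal/mol.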